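The bonds to make and break can be read off `C/[CH:2]=[CH:8]/[CH2:10][O:11][c:1]1[cH:4][cH:9][c:5](-c2ccoc2)[cH:13][cH:12]1>>C[C@@H:2]([CH:8]=[CH2:10])[C@@H:4]1[C:1](=[O:11])[CH:12]=[CH:13][C:5](c2ccoc2)=[CH:9]1`: C4-C2 forms and O11-C10 breaks.

As drawn, from left to right, this step is a Claisen-type [3,3]-sigmatropic rearrangement of an allyl vinyl or allyl aryl ether, sulfide or amine.

What else has to change in the drawing? O11 stays on C1 and ends as a carbonyl oxygen, so C1-O11 rises to a double bond. In the three-carbon chain, C8-C2 drops to a single bond and C10-C8 rises to a double bond. In the ring, C4-C1, C4-C9, C5-C13 and C1-C12 drop to single bonds, while C9-C5 and C13-C12 rise to double bonds. C4 keeps its hydrogen and now carries C2. The six-membered carbon ring stays closed throughout, and the five-membered ring with its oxygen stays as drawn.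

How high is the saddle point that connects these two structures? For the energies of this step, the level here is ωB97M-V/def2-TZVP//B3LYP-D3(BJ)/def2-SVP in the gas phase and the kind of energy electronic energy, save where another is named; a barrier is measured from the reactant at its lowest located minimum. The calculation gives a 40.2 kcal/mol barrier above the reactant at its lowest located minimum, in electronic energy at ωB97M-V/def2-TZVP//B3LYP-D3(BJ)/def2-SVP in the gas phase.

What becomes of that figure when the vibrations enter? With the zero-point term included, the step has a 38.5 kcal/mol barrier above the reactant at its lowest located minimum, in electronic energy with zero-point energy at ωB97M-V/def2-TZVP//B3LYP-D3(BJ)/def2-SVP in the gas phase. Next in line comes a 38.2 kcal/mol barrier above the reactant at its lowest located minimum, in enthalpy at ωB97M-V/def2-TZVP//B3LYP-D3(BJ)/def2-SVP in the gas phase.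

Which figure belongs to the free energy? It is the gap between the transition state and the starting structure that enters the rate constant of a step. For this rearrangement, the computed value is a 39.7 kcal/mol barrier above the reactant at its lowest located minimum, in free energy (harmonic, 1 atm) at ωB97M-V/def2-TZVP//B3LYP-D3(BJ)/def2-SVP in the gas phase.

How do the low modes and the standard state enter? A separate treatment of the low modes brings a 39.2 kcal/mol barrier above the reactant at its lowest located minimum, in free energy (low modes after Grimme, 1 atm) at ωB97M-V/def2-TZVP//B3LYP-D3(BJ)/def2-SVP in the gas phase. For the standard state, the step has a 39.7 kcal/mol barrier above the reactant at its lowest located minimum, in free energy (harmonic, 1 M) at ωB97M-V/def2-TZVP//B3LYP-D3(BJ)/def2-SVP in the gas phase. Beside it stands a 39.2 kcal/mol barrier above the reactant at its lowest located minimum, in free energy (low modes after Grimme, 1 M) at ωB97M-V/def2-TZVP//B3LYP-D3(BJ)/def2-SVP in the gas phase.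

What if the count starts at the end of the path itself? Then the step has a 39.9 kcal/mol barrier above the minimum at the reactant end of the path, in electronic energy at ωB97M-V/def2-TZVP//B3LYP-D3(BJ)/def2-SVP in the gas phase.

Where does the step lead?

The step has a reaction energy of 13.1 kcal/mol between the minima at the two ends of the path, in electronic energy at ωB97M-V/def2-TZVP//B3LYP-D3(BJ)/def2-SVP in the gas phase. It has a reaction energy of 16.0 kcal/mol between the minima at the two ends of the path, in electronic energy at B3LYP-D3(BJ)/def2-SVP in the gas phase.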